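"How far does the barrier of this step differ from one level of theory to the next?" Good question, so let us begin with the drawing: `Cc1ccc([C:2]#[N+:5][C-:6](C)[CH:3]=[CH2:7])cc1>>Cc1ccc([C:2]2=[N:5][C:6](C)=[CH:3][CH2:7]2)cc1`.

C2 carries a benzene ring with a methyl group opposite the point of attachment, and C2 is triply bonded to N5, which bears the formal positive charge. N5 is joined to C6, which bears the formal negative charge. C6 carries a methyl group and a vinyl group made of C3 and C7, with C7 as its methylene end. C7 is the end of the chain and C2 lies at the other end, so a ring can close between them. The new bond is C2-C7. C2-N5 drops to a double bond, C3-C7 drops to a single bond, and C6-C3 rises to a double bond. The product is a five-membered ring.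

The step drawn here, read from left to right, is a 1,5-electrocyclisation of a C-vinyl nitrile ylide.

The saddle point and the minima on both sides were optimised at B3LYP-D3(BJ)/def2-SVP, and every other level is a single point on those structures. What barrier does each level give, and how large is each shift against the level of the geometry? Let us take those two questions in turn.

Unless the sentence names something else, read every energy as electronic energy at B3LYP-D3(BJ)/def2-SVP in the gas phase and every barrier as measured from the reactant at its lowest located minimum. At the level of the geometry, the step has a 10.2 kcal/mol barrier above the reactant at its lowest located minimum, in electronic energy at B3LYP-D3(BJ)/def2-SVP in the gas phase. The first single point gives an 8.9 kcal/mol barrier above the reactant at its lowest located minimum, in electronic energy at B3LYP-D3(BJ)/6-31G(d)//B3LYP-D3(BJ)/def2-SVP in the gas phase. The second has a 9.6 kcal/mol barrier above the reactant at its lowest located minimum, in electronic energy at B3LYP-D3(BJ)/def2-TZVP//B3LYP-D3(BJ)/def2-SVP in the gas phase. Next in line stands a 9.4 kcal/mol barrier above the reactant at its lowest located minimum, in electronic energy at PBE0-D3(BJ)/def2-SVP//B3LYP-D3(BJ)/def2-SVP in the gas phase. The series ends with an 8.5 kcal/mol barrier above the reactant at its lowest located minimum, in electronic energy at PBE0-D3(BJ)/def2-TZVP//B3LYP-D3(BJ)/def2-SVP in the gas phase.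

What about the whole step, from the open chain to the ring? The level of the geometry has a reaction energy of -45.1 kcal/mol between the reactant and the product, each at its lowest located minimum, in electronic energy at B3LYP-D3(BJ)/def2-SVP in the gas phase. The first single point gives a reaction energy of -47.2 kcal/mol between the reactant and the product, each at its lowest located minimum, in electronic energy at B3LYP-D3(BJ)/6-31G(d)//B3LYP-D3(BJ)/def2-SVP in the gas phase. The second yields a reaction energy of -43.6 kcal/mol between the reactant and the product, each at its lowest located minimum, in electronic energy at B3LYP-D3(BJ)/def2-TZVP//B3LYP-D3(BJ)/def2-SVP in the gas phase. The third has a reaction energy of -51.8 kcal/mol between the reactant and the product, each at its lowest located minimum, in electronic energy at PBE0-D3(BJ)/def2-SVP//B3LYP-D3(BJ)/def2-SVP in the gas phase. The fourth comes to a reaction energy of -51.2 kcal/mol between the reactant and the product, each at its lowest located minimum, in electronic energy at PBE0-D3(BJ)/def2-TZVP//B3LYP-D3(BJ)/def2-SVP in the gas phase.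

Now back to the barrier, with the shifts in the same order. For the first single point, set against B3LYP-D3(BJ)/def2-SVP, B3LYP-D3(BJ)/6-31G(d)//B3LYP-D3(BJ)/def2-SVP lowers the barrier, counted from the reactant at its lowest located minimum, by 1.3 kcal/mol; both barriers are in electronic energy in the gas phase. For the second, set against B3LYP-D3(BJ)/def2-SVP, B3LYP-D3(BJ)/def2-TZVP//B3LYP-D3(BJ)/def2-SVP moves the barrier, counted from the reactant at its lowest located minimum, by 0.6 kcal/mol: the two values count as about the same; both barriers are in electronic energy in the gas phase. For the third, set against B3LYP-D3(BJ)/def2-SVP, PBE0-D3(BJ)/def2-SVP//B3LYP-D3(BJ)/def2-SVP moves the barrier, counted from the reactant at its lowest located minimum, by 0.8 kcal/mol: the two values count as about the same; both barriers are in electronic energy in the gas phase. And for the fourth, set against B3LYP-D3(BJ)/def2-SVP, PBE0-D3(BJ)/def2-TZVP//B3LYP-D3(BJ)/def2-SVP lowers the barrier, counted from the reactant at its lowest located minimum, by 1.7 kcal/mol; both barriers are in electronic energy in the gas phase.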